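`Cl[C:7]([CH:3]=[CH2:4])=[CH2:1].O=C1C=C(Br)C(=O)[CH:9]=[CH:2]1>>O=C1C=C(Br)C(=O)[C@@H:9]2[CH2:4][CH:3]=[C:7](Cl)[CH2:1][C@H:2]12`

`C[C:7]([CH:3]=[CH2:4])=[CH2:1].O=C1C=C(Br)C(=O)[CH:9]=[CH:2]1>>C[C:7]1=[CH:3][CH2:4][C@@H:9]2C(=O)C(Br)=CC(=O)[C@@H:2]2[CH2:1]1`

The two reactions drawn here belong to one class: read from left to right, each is a Diels-Alder reaction.

The single change between the two structures is the group on C7: a chlorine atom in the chloro member, a methyl group in the methyl member. In each member the diene is a butadiene chain of four carbons, with the double bonds C7-C1 and C4-C3 joined through the single bond C3-C7. The partner is the same molecule in both members, a para-benzoquinone that carries one bromine atom. Its ring holds two carbonyl groups and two carbon-carbon double bonds. The one that reacts is C9-C2, whose carbons each carry a hydrogen; the bromine stands on the other double bond. In both members C4-C9 and C1-C2 form as new bonds, and no bond breaks: C4-C3, C7-C1 and C9-C2 each drop to a single bond, and C3-C7 rises to a double bond. The varied group stands on C7, an inner carbon of the diene that forms no new bond of its own. C7 is bonded directly to C1, a diene end that does. Each product is bicyclic: a new six-membered ring, holding the double bond C3-C7 with the varied group on C7, is fused at C9-C2 to the former quinone ring, which keeps both carbonyl groups and the bromine-bearing double bond.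

Electronic energy and the gas phase apply to every barrier here; the two barriers have the same kind of zero: the separated molecules; each structure is the one optimised at B3LYP-D3(BJ)/def2-SVP, whatever the level of its energy; gaps of 1.0 kcal/mol or less are left uncalled.

At B3LYP-D3(BJ)/def2-SVP the barrier is 5.8 kcal/mol for the chloro member and 4.6 kcal/mol for the methyl member; the methyl member's is the lower by 1.2 kcal/mol.

At ωB97M-V/def2-TZVP one finds a barrier of 13.0 kcal/mol for the chloro member and of 11.7 kcal/mol for the methyl member; the gap is 1.3 kcal/mol, and the lower barrier is the methyl member's.

The chloro member's barrier moves by +7.2 kcal/mol from B3LYP-D3(BJ)/def2-SVP to ωB97M-V/def2-TZVP, the methyl member's by +7.1 kcal/mol: the gap (the methyl member's barrier less the chloro member's) goes from -1.2 kcal/mol to -1.3 kcal/mol and so moves by 0.1 kcal/mol.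

Across 3,504 counted pairs of 3,747 reactions in this class, a single barrier moves by a median of 6.8 kcal/mol, the gap of a pair by a median of 0.4 kcal/mol, signs left aside; eight of ten gaps stay within 0.8 kcal/mol; the order that is called at B3LYP-D3(BJ)/def2-SVP, in 2,050 pairs, stands at ωB97M-V/def2-TZVP in 1,708, is turned round in 3 and is too close to call in 339; this pair is among those counted.

If a further pair of this class is in question, the gap at B3LYP-D3(BJ)/def2-SVP carries over to ωB97M-V/def2-TZVP as it is, within 0.8 kcal/mol in eight cases of ten; against a gap's 0.4 kcal/mol, a barrier's own median move is 6.8 kcal/mol: twice as much or more; none of these numbers says how accurate either level is.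

For this pair the gap's move is 0.1 kcal/mol: within the 0.8 kcal/mol that covers eight cases of ten; the pair's order holds: the methyl member has the lower barrier at B3LYP-D3(BJ)/def2-SVP and at ωB97M-V/def2-TZVP.

How often such an estimate holds was counted on some computed cases of the class; for further cases it may hold less often.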